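In `COC(OC)[C:6](=[C:7]=[O:3])[C:5](C)=[O:9].[CH:8]#[CH:1]>>COC(OC)[c:6]1[c:7](=[O:3])[cH:1][cH:8][o:9][c:5]1C`, C6 is the ketene carbon that bears two groups: the acetyl group, through C5, and a dimethoxymethyl group.

The step drawn here, read from left to right, is a [4+2] cycloaddition of an alpha-oxoketene with an alkyne to a 4H-pyran-4-one.

Which atoms of the oxoketene take part? O9 is the oxygen of the acetyl group, on C5, which also bears a methyl group. The other reacting atom is C7, the ketene carbon double-bonded to C6 and to O3. The chain O9, C5, C6, C7 runs through four atoms and offers an open end at each terminus.

What does the partner bring? It is acetylene: C8 and C1 are joined by a triple bond, and each carries one hydrogen.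

Which bonds change? O9-C8 forms and C7-C1 forms, and a six-membered ring closes through O9, C8, C1, C7, C6 and C5. C5-C6 rises to a double bond. O9-C5 drops to a single bond. C6-C7 drops to a single bond. C8-C1 drops to a double bond.

All barriers rest on electronic energies from B3LYP-D3(BJ)/def2-SVP; the geometries are those optimised in the gas phase, and a solvent model enters by single-point energies on them; a barrier is counted from the separated molecules. From the gas phase to a conductor-like polarizable continuum model of toluene this step's barrier goes from 17.5 kcal/mol to 18.8 kcal/mol, and the shift is +1.3 kcal/mol.

With 277 steps of this class counted, this change of medium moves the barrier by +1.4 kcal/mol in the median; +0.8 kcal/mol to +1.8 kcal/mol covers eight of ten steps; this step, itself counted, lies within that span.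

With a further step of the class in view, its barrier in the gas phase plus 1.4 kcal/mol stands for the one in the conductor-like model of toluene, plus or minus 0.6 kcal/mol (so far does the span reach from its median); that margin is on the change of medium alone. Worked through for this step, 17.5 kcal/mol plus 1.4 kcal/mol equals 18.9 kcal/mol, beside 18.8 kcal/mol computed in the conductor-like model of toluene, so that 0.1 kcal/mol lies between the two, inside the margin; without the 1.4 kcal/mol of the rule the gap is 1.3 kcal/mol. B3LYP-D3(BJ)/def2-SVP puts this step's gas-phase barrier too low: on the same geometries ωB97M-V/def2-TZVP gives 24.9 kcal/mol.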